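In the reaction as drawn, `C[N+:9]([B-:7](F)(F)[CH2:4][C:8](c1cccc(Cl)c1)=[CH2:3])=[CH2:6]>>C[N:9]([B:7](F)F)[CH2:6][CH2:3][C:8](c1cccc(Cl)c1)=[CH2:4]`, two fluorines sit on B7 next to the methylene carbon C4, and a methyl group sits on N9.

As drawn, from left to right, this step is a transfer of the allyl group from boron to the imine carbon within the adduct of an allylborane with an imine, over a ring of six, giving an aminoborane.

The reactant, `[CH2:3]=[C:8]([CH2:4][B-:7](F)(F)[N+:9](=[CH2:6])C)c1cccc(Cl)c1`, is a single molecule with two formal charges: plus on N9 and minus on B7, two atoms joined by a single bond. N9 also carries a double bond to C6, the imine carbon, which bears two hydrogens. C4 links B7 to C8, and C8 carries a chlorophenyl ring, with the chlorine meta to C8, as well as a double bond to the terminal methylene carbon C3. C3 and C6 are thus both unsubstituted methylene carbons, while the aryl-bearing carbon C8 stands between C3 and C4 and takes part in neither the new bond nor the broken one. The product, `[CH2:4]=[C:8]([CH2:3][CH2:6][N:9](C)[B:7](F)F)c1cccc(Cl)c1`, is again a single molecule, and it has no formal charge on any atom. One new bond stands on the product side: C3-C6 forms between the alkene end and the imine carbon. One bond is gone: C4-B7 breaks, and boron holds no carbon in the product. C3-C8 drops to a single bond. C8-C4 rises to a double bond, which makes C4 the terminal methylene carbon of the new alkene. N9-C6 drops to a single bond. In the product, C3 and C6 form a chain of two carbons between C8 and N9.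

Everything here is at B3LYP-D3(BJ)/def2-SVP in the gas phase, the geometries and harmonic frequencies too; the class is one in which one molecule becomes another; for both reaction energies the reactant side's energy is taken off the product side's: a difference between the reactant and the product, each at its lowest located minimum; the free energies refer to 298.15 K and to ideal gases at 1 atm each; by the entropy term is meant minus the temperature times the step's change of entropy: plus where entropy falls, minus where it rises. The correction of this step is +2.4 kcal/mol: its reaction energy is -24.8 kcal/mol in electronic energy and -22.4 kcal/mol in free energy. The entropy term, taken alone, is +0.7 kcal/mol: the number of molecules does not change, so translation stays and most of rotation too; zero-point energy and thermal enthalpy account for the other +1.7 kcal/mol of the correction. Taking every class together, over 17,607 computed steps in which one molecule becomes another, none larger than 26 non-hydrogen atoms, the middle one of the corrections is +0.1 kcal/mol; four in five stay between -1.6 kcal/mol and +3.1 kcal/mol; where no class is known, the rule by the count of molecules adds nothing to the electronic reaction energy; keep a margin of 3.0 kcal/mol. Narrowed to this class (192 counted steps) the median correction is +1.5 kcal/mol and four in five fall between +0.5 kcal/mol and +2.6 kcal/mol; the step told here stands inside that range. Knowing the class sharpens the estimate: add 1.5 kcal/mol to the electronic reaction energy of a further step to reach the one in free energy, margin 1.1 kcal/mol, that range's farthest reach from its median, which covers at least four in five of the counted steps; such a margin covers the correction alone and says nothing of how accurate either reaction energy is; the class's margin, 1.1 kcal/mol, is more than half of its median correction's 1.5 kcal/mol: the class's rule tells the sign of the correction rather than its size. Worked on this step, the rule by the count of molecules keeps -24.8 kcal/mol; the calculation has -22.4 kcal/mol; the two lie 2.4 kcal/mol apart, inside the count's margin of 3.0 kcal/mol. The class's rule, worked likewise: -24.8 kcal/mol plus 1.5 kcal/mol gives -23.3 kcal/mol, and that lies 0.9 kcal/mol from the computed -22.4 kcal/mol, inside the class's margin of 1.1 kcal/mol; the nearer estimate is the class's.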